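What happens in `CC(C)C[C@@:4]1([O:8]C)[N:1]=[N:9]1>>CC(C)C[C:4][O:8]C.[N:1]#[N:9]`, and how high is its barrier?

Start with the bonds. C4-N1 and C4-N9 have to break, and the drawn reaction makes no bond between atoms that were apart. The step drawn here, read from left to right, is a loss of dinitrogen from a diazirine to a carbene.

Take the reactant atom by atom. C4, N1 and N9 make up a three-membered ring, and N1-N9 is drawn as a double bond inside it. Each nitrogen has just its two ring neighbours, C4 and the other nitrogen, and carries no hydrogen and no further group. The substituents stand on C4, the one ring carbon, which has four bonds: two to nitrogen, one to O8 and one to a carbon chain. O8 belongs to a methoxy group, linked to C4 on one side and to a methyl group on the other. The chain is an isobutyl group: a methylene carbon joined to C4, then a carbon holding two methyl groups and a hydrogen. C4 itself bears no hydrogen. No atom in the drawing carries a formal charge on either side of the arrow.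

On the right stand two molecules. N1 and N9 are now dinitrogen, joined by a triple bond as drawn, with no other partner. C4 is left with two bonds, to O8 and to the methylene carbon of the isobutyl group: it is the carbene carbon. O8-C4 is drawn as a single bond on both sides of the arrow.

On geometries from B3LYP-D3(BJ)/def2-SVP throughout: electronic energies in the gas phase, with barriers from the reactant at its lowest located minimum. At B3LYP/def2-SVP this step's barrier is 28.3 kcal/mol, at B3LYP-D3(BJ)/def2-SVP 28.1 kcal/mol: a move by -0.2 kcal/mol. The 53 steps of its class computed alike show -0.3 kcal/mol in the median for that change, eight of ten between -0.9 kcal/mol and +0.6 kcal/mol: this step lies inside that span. A small median move, -0.3 kcal/mol: what counts on a next step of this class computed alike is the allowance, 0.9 kcal/mol around the barrier at B3LYP/def2-SVP with the median added: it held in eight of ten or more of these steps. For this step the sum is 28.0 kcal/mol and the barrier at B3LYP-D3(BJ)/def2-SVP 28.1 kcal/mol: 0.1 kcal/mol apart, within the allowance; without the median added the miss is 0.2 kcal/mol; this step is itself among the 53 steps counted.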